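`C=[C-:6][NH+:5]=[CH2:9].C1[CH2:1][CH2:2]1`

Let us start at the board with the bonds that have to be made and broken. C1-C6 forms, C9-C2 forms, and C1-C2 breaks. We write the whole thing out as `C=[C-:6][NH+:5]=[CH2:9].C1[CH2:1][CH2:2]1>>C=[C:6]1[NH:5][CH2:9][CH2:2]C[CH2:1]1` so that everybody has the labels in view.

Now the two partners. One is `C=[C-:6][NH+:5]=[CH2:9]`: the carbon C6 carries a formal negative charge, the nitrogen N5 next to it carries a formal positive charge and one hydrogen, and N5 is drawn with a double bond to the methylene carbon C9. On its other side C6 holds a double bond to a terminal methylene group. The other partner is `C1[CH2:1][CH2:2]1`, a ring of three methylene carbons, and two of these are C1 and C2. The third ring carbon stays attached to both.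

What do we get when we redraw the connections? C1 goes to C6, C2 goes to C9, and the unlabelled methylene still bridges C1 and C2. That gives `C=[C:6]1[CH2:1]C[CH2:2][CH2:9][NH:5]1`, a six-membered ring with the methylene group still outside it on C6, and with no formal charges left in the drawing.

So we have our questions. Where on the path does the transition state lie? How do the two new bonds stand against each other there? Does all this happen in one go or in several? And how high is the climb?

Some conventions, so that we all read the numbers the same way: the bond orders are of Wiberg's kind, in the IAO basis and the charges are IAO charges. For the energies, the level is B3LYP-D3(BJ)/def2-SVP in the gas phase and the energies are given in electronic energy, unless something else is named; a barrier is counted from the complex of the two partners.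

We begin with the shape of the path, and the calculation finds that along the path the bonds change in one stage. Judging the position of the top is next: judged by how far the bond changes have come, the transition state is early.

Let us look at the molecule at the top itself, at the two gaps between the partners and at the ring bond that is opening. There, 28% into the stretch of the path in which the bonds change, the electronic energy at B3LYP-D3(BJ)/def2-SVP in the gas phase stands at 46.6 kcal/mol above the complex of the two partners; C1-C6 is 2.31 Å long (bond order 0.33), C9-C2 is 2.42 Å long (0.32), C1-C2 is 1.93 Å long (0.61). For the two new bonds against each other, C1-C6 and C9-C2 are about equally far along at the transition state.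

That point is the saddle, and the computed climb is a 46.6 kcal/mol barrier in electronic energy above the complex of the two partners at B3LYP-D3(BJ)/def2-SVP in the gas phase. On the same geometries, the second level yields a 49.9 kcal/mol barrier in electronic energy above the complex of the two partners at ωB97M-V/def2-TZVP//B3LYP-D3(BJ)/def2-SVP in the gas phase.

What is left to look at is the far end of the stretch, where we ask how long the two new ring bonds are and what remains between the old ring neighbours. In the calculation, 99% into the stretch of the path in which the bonds change, the electronic energy at B3LYP-D3(BJ)/def2-SVP in the gas phase stands at 48.1 kcal/mol below the complex of the two partners; C1-C6 is 1.77 Å long (bond order 0.93), C9-C2 is 1.82 Å long (0.93), C1-C2 is 2.41 Å long (0.01).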